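Start with what hangs on the reacting atoms of `COc1ccccc1[C@H:5]([C:9]#[CH:4])[O:7][CH:2]=[CH2:6]`. C5 is a saturated carbon that carries a ring with a methoxy group next to the point of attachment, the alkyne carbon C9 and the ether oxygen O7. The alkyne ends in C4, which bears only a hydrogen. On the other side of O7 sits a plain vinyl group, C2 and then the methylene end C6.

To reach `COc1ccccc1[CH:5]=[C:9]=[CH:4][CH2:6][CH:2]=[O:7]`, C6-C4 forms and O7-C5 breaks. C2-O7 rises to a double bond, which gives the aldehyde. C6-C2 drops to a single bond. C5-C9 rises to a double bond and C9-C4 drops to a double bond, which leaves an allene joined directly to the ring. At the saddle point the reacting atoms form a ring of six atoms.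

How high, and how much energy comes out? The forecaster reasoned that C5 would take on radical or cationic character as its bond to oxygen stretches. It reasoned that the neighbouring ring should steady this carbon, so that the barrier would sit somewhat under that of the bare parent ether. For the reaction energy, the forecaster argued that the strong carbonyl bond and the ring's conjugation with the allene should release energy. It thought that turning an alkyne into an allene would cost part of that gain, so that the release should be clear but moderate.

A word on conventions: unless something else is named, an energy here is an electronic energy at ωB97M-V/def2-TZVP on geometries from B3LYP-D3(BJ)/def2-SVP in the gas phase, and a barrier is counted from the reactant at its lowest located minimum. For this rearrangement the calculation gives a barrier in electronic energy above the reactant at its lowest located minimum at ωB97M-V/def2-TZVP//B3LYP-D3(BJ)/def2-SVP in the gas phase that comes to 30.8 kcal/mol. On the height of the climb, the blind forecast of 28.0 kcal/mol for the barrier in electronic energy above the reactant at its lowest located minimum at ωB97M-V/def2-TZVP//B3LYP-D3(BJ)/def2-SVP in the gas phase lies 2.8 kcal/mol under the calculated value. The overall balance of the step is a -23.9 kcal/mol reaction energy in electronic energy between the separate, relaxed molecules of the two sides at ωB97M-V/def2-TZVP//B3LYP-D3(BJ)/def2-SVP in the gas phase. The blind forecast of -13.0 kcal/mol for the reaction energy in electronic energy between the separate, relaxed molecules of the two sides at ωB97M-V/def2-TZVP//B3LYP-D3(BJ)/def2-SVP in the gas phase lies 10.9 kcal/mol over the calculated value.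

The starting point of the count comes next. The same saddle point also has a barrier in electronic energy above the minimum at the reactant end of the path at ωB97M-V/def2-TZVP//B3LYP-D3(BJ)/def2-SVP in the gas phase that comes to 29.4 kcal/mol.

Next, the geometries stay as they are and only the method for the energy is swapped: the barrier in electronic energy above the reactant at its lowest located minimum in the gas phase, always with the saddle point and the minima on both sides as optimised at B3LYP-D3(BJ)/def2-SVP, comes to 24.3 kcal/mol at B3LYP-D3(BJ)/def2-SVP, 22.0 kcal/mol at B3LYP-D3(BJ)/6-31G(d), 31.2 kcal/mol at M06-2X/6-311+G(d,p), 25.3 kcal/mol at PBE0-D3(BJ)/def2-TZVP and 30.8 kcal/mol at ωB97M-V/def2-TZVP. Set against the geometry's own method, in electronic energy in the gas phase, the change from B3LYP-D3(BJ)/def2-SVP to B3LYP-D3(BJ)/6-31G(d)//B3LYP-D3(BJ)/def2-SVP lowers the barrier, counted from the reactant at its lowest located minimum, by 2.3 kcal/mol. For the other functional with such a comparison, in electronic energy in the gas phase, the change from B3LYP-D3(BJ)/def2-SVP to M06-2X/6-311+G(d,p)//B3LYP-D3(BJ)/def2-SVP raises the barrier, counted from the reactant at its lowest located minimum, by 6.9 kcal/mol.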